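In `CC(=O)c1ccc([C:8]#[N+:2][N-:4][CH:1]=[CH2:6])cc1>>CC(=O)c1ccc([C:8]2=[N:2][N:4]=[CH:1][CH2:6]2)cc1` the bond to make is C8-C6, and the bonds to take apart in part are C1-C6 and C8-N2.

As drawn, from left to right, this step is a 1,5-electrocyclisation of an N-vinyl nitrile imine.

The left side is an open chain. A para-acetylphenyl ring carries C8, C8 is triple-bonded to N2, N2 bears the formal plus charge, and N4 beside it bears the formal minus charge. N4 holds the vinyl group through C1, which has one hydrogen and is double-bonded to C6, the terminal methylene end. C8 has no hydrogen, and its one substituent is the aryl ring, with the acetyl group para to it.

The right side is a neutral molecule with a five-membered ring of three carbons and two adjacent nitrogens, and the same aryl ring hangs on it. C8-C6 closes this ring and joins the aryl-bearing carbon to the methylene end, which keeps its two hydrogens. C1-C6 drops to a single bond, and N4-C1 rises to a double bond. C8-N2 is drawn triple on the left and double on the right. Nothing in the drawing breaks outright, and neither formal charge remains on the right.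

Each reaction energy is taken between the reactant and the product, each at its lowest located minimum; the two levels differ in how the energy is computed, not in the structures: the geometries are those of B3LYP-D3(BJ)/def2-SVP; the energies are electronic, in the gas phase.

The reaction energy of this step is -43.6 kcal/mol at M06-2X/def2-TZVP, -50.1 kcal/mol at ωB97M-V/def2-TZVP; the shift is -6.5 kcal/mol.

Within the class, over 133 counted steps, the shift has its median at -5.8 kcal/mol; -6.5 kcal/mol to -5.1 kcal/mol holds eight of ten; this step is among those counted and lies at the lower end of that span.

As to a further step of the class, take 5.8 kcal/mol off its reaction energy at M06-2X/def2-TZVP to estimate the one at ωB97M-V/def2-TZVP, allowing 0.7 kcal/mol, that span's farthest reach from its median; the margin is on the shift between the two levels alone, not on how accurate either level is.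

On this step: -43.6 kcal/mol less 5.8 kcal/mol gives -49.4 kcal/mol; at ωB97M-V/def2-TZVP the calculation gives -50.1 kcal/mol, a gap of 0.7 kcal/mol, inside the margin.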